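In the step `[CH3:5][OH:1].C/[N:3]=[CH:9]/c1cccc(C#N)c1>>[CH2:5]=[O:1].C[NH:3][CH2:9]c1cccc(C#N)c1`, C5 carries O1 and three hydrogens, one of them the named H5, and O1 carries the hydrogen H1. On the other partner, N3 bears a methyl group and is doubly bonded to C9. C9 carries one hydrogen and a benzene ring, and that ring has a cyano group in the meta position. As drawn, from left to right, this step is an uncatalysed transfer of two hydrogens from an alcohol to an imine. As drawn, H5-C5 and O1-H1 break, while H5-C9 and H1-N3 form. C5-O1 rises to a double bond, and C9-N3 drops to a single bond. The methyl group and the cyano group change none of their own bonds in the drawing.

From these structures the forecaster reasoned that the passage would demand considerable reorganization. It thought that both hydrogens would have to move at once with no catalyst to help them. C5 would have to pass through a planar geometry, while N3 and C9 should pyramidalize. The forecaster thought the cyano group would make C9 a slightly better acceptor and would trim the barrier. For the overall balance, the forecaster reasoned that turning methanol into formaldehyde would be strongly uphill. It expected the addition of two hydrogens across the carbon-nitrogen double bond to be downhill by a smaller amount. The forecaster thought that conjugation with the ring and the methyl group on N3 would stabilize the imine relative to the amine. The forecaster concluded that the reaction would be slightly uphill.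

For what comes next, the level is ωB97M-V/def2-TZVP//B3LYP-D3(BJ)/def2-SVP in the gas phase and the energies are given in electronic energy, unless something else is named; a barrier is counted from the separated molecules. The calculation finds a barrier of 31.8 kcal/mol in electronic energy above the separated molecules at ωB97M-V/def2-TZVP//B3LYP-D3(BJ)/def2-SVP in the gas phase. The blind forecast of 40.0 kcal/mol for the barrier in electronic energy above the separated molecules at ωB97M-V/def2-TZVP//B3LYP-D3(BJ)/def2-SVP in the gas phase was 8.2 kcal/mol too high.

Turning to the level of theory, the barrier in electronic energy above the separated molecules in the gas phase, always with the saddle point and the minima on both sides as optimised at B3LYP-D3(BJ)/def2-SVP, comes to 21.5 kcal/mol at B3LYP-D3(BJ)/def2-SVP, 29.8 kcal/mol at M06-2X/6-31G(d), 25.7 kcal/mol at ωB97X-D/def2-SVP, 29.9 kcal/mol at ωB97X-D/def2-TZVP and 31.8 kcal/mol at ωB97M-V/def2-TZVP. Shift by shift, set against B3LYP-D3(BJ)/def2-SVP, M06-2X/6-31G(d)//B3LYP-D3(BJ)/def2-SVP raises the barrier, counted from the separated molecules, by 8.3 kcal/mol, both in electronic energy in the gas phase. Next, set against B3LYP-D3(BJ)/def2-SVP, ωB97X-D/def2-SVP//B3LYP-D3(BJ)/def2-SVP raises the barrier, counted from the separated molecules, by 4.2 kcal/mol, both in electronic energy in the gas phase. Then, set against B3LYP-D3(BJ)/def2-SVP, ωB97X-D/def2-TZVP//B3LYP-D3(BJ)/def2-SVP raises the barrier, counted from the separated molecules, by 8.4 kcal/mol, both in electronic energy in the gas phase.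

The medium is the last thing varied for the barrier. Going from the gas phase to a conductor-like polarizable continuum model of acetonitrile at B3LYP-D3(BJ)/def2-SVP, in electronic energy, moves the barrier, counted from the separated molecules, by 0.7 kcal/mol, which counts as about the same, and going from the gas phase to the SMD (solvation model based on density) continuum model of acetonitrile at B3LYP-D3(BJ)/def2-SVP, in electronic energy, moves the barrier, counted from the separated molecules, by 0.2 kcal/mol, which counts as about the same. For the second solvent, going from the gas phase to a conductor-like polarizable continuum model of toluene at B3LYP-D3(BJ)/def2-SVP, in electronic energy, moves the barrier, counted from the separated molecules, by 0.5 kcal/mol, which counts as about the same, and going from the gas phase to the SMD (solvation model based on density) continuum model of toluene at B3LYP-D3(BJ)/def2-SVP, in electronic energy, moves the barrier, counted from the separated molecules, by 0.2 kcal/mol, which counts as about the same.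

What remains is where the step leads. The blind forecast of 4.0 kcal/mol for the reaction energy in electronic energy between the separate, relaxed molecules of the two sides at ωB97M-V/def2-TZVP//B3LYP-D3(BJ)/def2-SVP in the gas phase was 1.5 kcal/mol too high, which counts as a hit. The calculation gives a reaction energy of 2.5 kcal/mol in electronic energy between the separate, relaxed molecules of the two sides at ωB97M-V/def2-TZVP//B3LYP-D3(BJ)/def2-SVP in the gas phase. The path has a reaction energy of 4.8 kcal/mol in electronic energy between the minima at the two ends of the path at ωB97M-V/def2-TZVP//B3LYP-D3(BJ)/def2-SVP in the gas phase. The same path shows a reaction energy of 7.7 kcal/mol in electronic energy between the minima at the two ends of the path at B3LYP-D3(BJ)/def2-SVP in the gas phase.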